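Start with the bonds you have to make in `Fc1ccccc1[C:8]#[N+:3][S-:6].C[C:4](C)=[CH2:1]>>C[C:4]1(C)[C:8](c2ccccc2F)=[N:3][S:6][CH2:1]1`: C8-C4 and S6-C1 are the two new ones. Does anything break outright? Nothing does. C8-N3 is drawn as a triple bond on the left and as a double bond on the right, and C4-C1 drops to a single bond.

Now read the atoms. C8 carries the fluorophenyl ring, C4 carries two methyl groups, C1 is the methylene end of the alkene, and S6 is the terminal sulfur with the negative formal charge, bonded to the positive N3. Walk round the product from C4 through C8, N3, S6 and C1, and you are back at C4: a five-membered ring.

The step drawn here, read from left to right, is a 1,3-dipolar cycloaddition of a nitrile sulfide to an alkene.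

Between these two sides you need a saddle point. The calculation located it, along with the minima on both sides, at B3LYP-D3(BJ)/def2-SVP. That is the geometry's own level. M06-2X/def2-TZVP and ωB97X-D/def2-TZVP enter as single points on those structures. Two questions now stand open for you. What does going to each of these levels do to the barrier? And how high is the barrier at each level?

One convention covers everything that comes: the level is B3LYP-D3(BJ)/def2-SVP in the gas phase and the energies are given in electronic energy, unless something else is named; a barrier is counted from the separated molecules.

Which way does each shift go, and by how much? Set against B3LYP-D3(BJ)/def2-SVP, M06-2X/def2-TZVP//B3LYP-D3(BJ)/def2-SVP raises the barrier, counted from the separated molecules, by 5.9 kcal/mol, both in electronic energy in the gas phase. Now turn to the other level. Set against B3LYP-D3(BJ)/def2-SVP, ωB97X-D/def2-TZVP//B3LYP-D3(BJ)/def2-SVP raises the barrier, counted from the separated molecules, by 6.1 kcal/mol, both in electronic energy in the gas phase.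

How high do the barriers themselves stand? In the same order of levels, keeping the structures of the saddle point and of the minima on both sides as B3LYP-D3(BJ)/def2-SVP gave them, the barrier in electronic energy above the separated molecules in the gas phase is 9.0 kcal/mol at B3LYP-D3(BJ)/def2-SVP, 14.9 kcal/mol at M06-2X/def2-TZVP and 15.2 kcal/mol at ωB97X-D/def2-TZVP.

Now look past the saddle point to the two ends of the reaction you read at the start. You begin with a -39.9 kcal/mol reaction energy in electronic energy between the separate, relaxed molecules of the two sides at B3LYP-D3(BJ)/def2-SVP in the gas phase. Next in the same order stands a -42.0 kcal/mol reaction energy in electronic energy between the separate, relaxed molecules of the two sides at M06-2X/def2-TZVP//B3LYP-D3(BJ)/def2-SVP in the gas phase. The list closes with a -43.6 kcal/mol reaction energy in electronic energy between the separate, relaxed molecules of the two sides at ωB97X-D/def2-TZVP//B3LYP-D3(BJ)/def2-SVP in the gas phase.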